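The reactant `C[C:5]1=[C:8](O)C[C:4](=O)[C:3]1=O` is a five-membered carbon ring. C5 carries a methyl group and is drawn with a double bond to C8, which carries a hydroxyl group. C3 and C4 are neighbouring ring carbons, and each is the carbon of a ketone. A methylene group links C8 and C4 on the other side of the ring. In the product `C[C:5](=[C:3]=O)[C@:8]1(O)C[C:4]1=O` the ring has three members: C8, the methylene carbon and C4. C8 still bears its hydroxyl group, and C4 is still a carbonyl carbon. Outside this small ring stands C5 with its methyl group, joined to C3, and C3 now has only C5 and its oxygen as partners, the arrangement of a ketene.

Two bonds carry the skeletal change. C4-C8 forms. C3-C4 breaks. Beside them, C3-C5 rises to a double bond, and C8-C5 drops to a single bond. The reacting atoms C3, C4, C8 and C5 make up a ring of four atoms at the transition state.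

From the structures alone, the forecaster reasoned that the product would lie well above the reactant, since it should carry a three-membered ketone ring and a ketene in place of a conjugated ring. The forecaster judged that the hydroxyl and methyl groups would give scant help to the migration. It reasoned that the barrier would have to exceed the reaction energy and should fall in the range of thermal skeletal rearrangements. The forecaster inferred that a saddle point leading to a product of such energy should be late. The forecaster thought that the bond being given up would begin to lengthen while the new one had yet to develop, so that C3-C4 would change before C4-C8. The forecaster expected no intermediate and a migration in a single continuous stage.

Two conventions are needed for following the path: energies are given in electronic energy at B3LYP-D3(BJ)/def2-SVP in the gas phase, unless something else is named, and a barrier is counted from the minimum at the reactant end of the path. Further, the bond orders are of Wiberg's kind, in the IAO basis and the charges are IAO charges.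

The place to look is C4, which stands between the carbon it leaves and the carbon it joins. Near the middle of the change, at 49% of the stretch of the path in which the bonds change the electronic energy at B3LYP-D3(BJ)/def2-SVP in the gas phase is 80.7 kcal/mol above the minimum at the reactant end of the path, with C4-C8 at 1.89 Å (bond order 0.36), C3-C4 at 2.08 Å (0.38). The top of the path gives a barrier in electronic energy above the minimum at the reactant end of the path at B3LYP-D3(BJ)/def2-SVP in the gas phase that comes to 82.0 kcal/mol. A second level on the same geometry gives a barrier in electronic energy above the minimum at the reactant end of the path at ωB97M-V/def2-TZVP//B3LYP-D3(BJ)/def2-SVP in the gas phase that comes to 83.6 kcal/mol. On the height of the saddle, the blind forecast of 48.0 kcal/mol for the barrier in electronic energy above the minimum at the reactant end of the path at B3LYP-D3(BJ)/def2-SVP in the gas phase lies 34.0 kcal/mol under the calculated value.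

Where on the path does the saddle point stand? The transition state comes at 57% of the stretch of the path in which the bonds change. The blind forecast that the transition state would be late holds: judged by how far the bond changes have come, the transition state is late.

Beyond the saddle point the same two distances from C4 remain the ones to watch, now on the product side: at 75% of the stretch of the path in which the bonds change the electronic energy at B3LYP-D3(BJ)/def2-SVP in the gas phase is 77.1 kcal/mol above the minimum at the reactant end of the path, with C4-C8 at 1.72 Å (bond order 0.69), C3-C4 at 2.34 Å (0.10).

Do the two bonds at C4 change one by one? C3-C4 is half changed at 44% of the stretch of the path in which the bonds change, and C4-C8 is half changed at 56% of that stretch. As to the sequence, the blind forecast that C3-C4 would change before C4-C8 along the path has the numbers leaning in its favour: they put C3-C4 ahead, though not by enough on every measure for a firm call. Concerning the course of the path as a whole, the forecast that the path would run in one stage holds: along the path the bonds change in one stage.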